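`COC(=O)[C:4]#[N+:1][S-:3].O=C/[CH:5]=[CH:6]/c1ccco1`

Start with the bonds: C4-C6 and S3-C5 have to be made, and you can read both off the labels in `COC(=O)[C:4]#[N+:1][S-:3].O=C/[CH:5]=[CH:6]/c1ccco1>>COC(=O)[C:4]1=[N:1][S:3][C@@H:5](C=O)[C@@H:6]1c1ccco1`. Nothing has to break outright, but two further bonds change. C4-N1, drawn as a triple bond on the left, is drawn as a double bond on the right, and C6-C5 drops to a single bond.

As drawn, from left to right, this step is a 1,3-dipolar cycloaddition of a nitrile sulfide to an alkene.

Now walk through the left side with me. In `COC(=O)[C:4]#[N+:1][S-:3]`, C4 carries the methyl ester group and is joined to N1. N1 carries the formal positive charge, and S3, at the end of the chain, carries the formal negative one. In `O=C/[CH:5]=[CH:6]/c1ccco1`, C5 carries the aldehyde group and C6 carries the furan ring, and each of these two carbons bears one hydrogen. What joins to what? C4 goes to C6, and S3 goes to C5. The ester-bearing carbon ends up bonded to the carbon with the furan ring, and the sulfur ends up bonded to the carbon with the aldehyde group.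

The right side, `COC(=O)[C:4]1=[N:1][S:3][C@@H:5](C=O)[C@@H:6]1c1ccco1`, holds a new five-membered ring. Walk round it and you meet C4, N1, S3, C5 and C6, and then you are back at C4. The chain of C4, N1 and S3 stays intact as drawn, every substituent stays on its carbon, and the formal charges are gone.

So what is open? Where on the path does the transition state lie, and how high is it? Do the bonds change together, or one after the other?

You need two conventions for the numbers. Here they are: barriers are counted from the complex of the two partners; unless something else is named they are given in electronic energy, in the gas phase, at B3LYP-D3(BJ)/def2-SVP. Bond orders are Wiberg bond orders in the IAO basis.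

Where is the top of the climb? The transition state comes at 36% of the stretch of the path in which the bonds change. Look at the two new bonds at that point: 36% into the stretch of the path in which the bonds change, the electronic energy at B3LYP-D3(BJ)/def2-SVP in the gas phase stands at 10.9 kcal/mol above the complex of the two partners; C4-C6 is 2.15 Å long (bond order 0.32), S3-C5 is 2.75 Å long (0.22). How high is that? In the calculation the top stands at a 10.9 kcal/mol barrier in electronic energy above the complex of the two partners at B3LYP-D3(BJ)/def2-SVP in the gas phase. Beside it stands a 12.0 kcal/mol barrier in electronic energy above the complex of the two partners at ωB97M-V/def2-TZVP//B3LYP-D3(BJ)/def2-SVP in the gas phase. And where does that place the transition state on the way between the two ends? Judged by how far the bond changes have come, the transition state is early.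

Now go on over the top. Read the same two distances again, with the bond orders beside them: 49% into the stretch of the path in which the bonds change, the electronic energy at B3LYP-D3(BJ)/def2-SVP in the gas phase stands at 8.7 kcal/mol above the complex of the two partners; C4-C6 is 1.95 Å long (bond order 0.54), S3-C5 is 2.65 Å long (0.37).

Do the two new bonds change together, or one after the other? Along the path the bonds change in one stage. As for each bond on its own, C4-C6 reaches half of its change at 45% of the stretch of the path in which the bonds change, and S3-C5 reaches half of its change at 56% of that stretch.

Now to the final point we take. Keep your eye on the two atom pairs that close the ring, C4 with C6 and S3 with C5: 98% into the stretch of the path in which the bonds change, the electronic energy at B3LYP-D3(BJ)/def2-SVP in the gas phase stands at 20.4 kcal/mol below the complex of the two partners; C4-C6 is 1.55 Å long (bond order 0.94), S3-C5 is 2.07 Å long (0.83). Mind you, the point at 98% of that stretch is not the path's end: its energy stands 6.5 kcal/mol above the minimum at the product end of the path. The calculation gives a reaction energy of -26.9 kcal/mol in electronic energy between the minima at the two ends of the path at B3LYP-D3(BJ)/def2-SVP in the gas phase. On the same geometries the more reliable ωB97M-V/def2-TZVP gives this step a reaction energy of -41.9 kcal/mol.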